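`Fc1c(F)c(F)c([N:6]=[N+:1]=[N-:8])c(F)c1F.NC(=O)[CH:4]=[CH2:9]`

Two new bonds to make, so I start there. N6-C9 forms and N8-C4 forms. Nothing is marked as breaking. The azide is `Fc1c(F)c(F)c([N:6]=[N+:1]=[N-:8])c(F)c1F`. The alkene is `NC(=O)[CH:4]=[CH2:9]`. The product is `NC(=O)[C@@H:4]1[N:8]=[N:1][N:6](c2c(F)c(F)c(F)c(F)c2F)[CH2:9]1`.

I read the connectivity. N6 carries the pentafluorophenyl ring. N1 is the middle nitrogen of the azide and bears the formal positive charge. N8 is the terminal nitrogen and bears the formal negative charge. On the alkene, C9 is the methylene end and C4 carries the amide group. So the aryl-bearing nitrogen goes to the methylene carbon, and the terminal nitrogen goes to the carbon next to the amide.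

I check the other bonds. C9-C4 drops to a single bond. N6-N1 drops to a single bond. In the product N8 and N1 are drawn with a double bond between them. The product ring holds three nitrogens and two carbons, five atoms as drawn. At the saddle point the reacting atoms form a ring of five atoms, and the amide carbonyl group is s-cis to the reacting C9-C4 double bond.

My questions now. Where on the path does the transition state lie? How far have the two new bonds come there? Do the bonds change in one go or in separate stages? How high is the climb?

Conventions before any number. On energies, unless something else is named, an energy here is an electronic energy at B3LYP-D3(BJ)/def2-SVP in the gas phase, and a barrier is counted from the complex of the two partners. On bonding, bond orders are Wiberg bond orders in the IAO basis.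

I take the stages question at once, and along the path the bonds change in one stage.

Now I walk the path to its top. What I want to see there is the two nitrogen-carbon distances and what bonding they already carry. In the optimised path, at 45% of the stretch of the path in which the bonds change the electronic energy at B3LYP-D3(BJ)/def2-SVP in the gas phase is 18.5 kcal/mol above the complex of the two partners, with N6-C9 at 2.09 Å (bond order 0.35), N8-C4 at 2.19 Å (0.33). This is the saddle point itself, and judged by how far the bond changes have come, the transition state is early. For the two forming bonds side by side, N6-C9 and N8-C4 are about equally far along at the transition state.

I move on, past the top. I want the marks where each new bond reaches its midpoint. The computed path says that N6-C9 is half changed at 55% of the stretch of the path in which the bonds change. For the other one, N8-C4 is half changed at 57% of that stretch.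

Then one more stop on the product side. The things to look at are again the two distances, their bond orders and the energy. Here at 73% of the stretch of the path in which the bonds change the electronic energy at B3LYP-D3(BJ)/def2-SVP in the gas phase is 8.7 kcal/mol above the complex of the two partners, with N6-C9 at 1.79 Å (bond order 0.71), N8-C4 at 1.88 Å (0.68).

Last, the height of the climb. The path's own top gives a barrier in electronic energy above the complex of the two partners at B3LYP-D3(BJ)/def2-SVP in the gas phase that comes to 18.5 kcal/mol. On the same geometries the second method yields a barrier in electronic energy above the complex of the two partners at ωB97M-V/def2-TZVP//B3LYP-D3(BJ)/def2-SVP in the gas phase that comes to 22.4 kcal/mol.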